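Which bonds have to be made and which broken is read off the labelled reaction `C/[CH:5]=[CH:8]/[CH:3]=[CH:9]/C.C1CC1[C:2](C1CC1)=[S:7]>>C[C@H:5]1[CH:8]=[CH:3][C@@H:9](C)[S:7][C:2]1(C1CC1)C1CC1`. The step drawn here, read from left to right, is a hetero-Diels-Alder reaction of a diene with a thiocarbonyl compound. The diene `C/[CH:5]=[CH:8]/[CH:3]=[CH:9]/C` is an open chain whose four central carbons are C5, C8, C3 and C9, with double bonds between C5 and C8 and between C3 and C9. Each end of that unit, C5 and C9, carries one hydrogen and one methyl group. The thiocarbonyl compound `[S:7]=[C:2](C1CC1)C1CC1` has a carbon-sulfur double bond, C2-S7, with two cyclopropyl groups on C2 and no substituent on S7. Two separate molecules stand on the left of the arrow, and one stands on the right. The product `C[C@@H:9]1[CH:3]=[CH:8][C@H:5](C)[C:2](C2CC2)(C2CC2)[S:7]1` contains a six-membered ring of five carbons and one sulfur. C5-C2 forms, a new carbon-carbon bond from one end of the diene to the thiocarbonyl carbon. C9-S7 forms, a new carbon-sulfur bond from the other end of the diene to the sulfur. No bond breaks outright. C5-C8 drops to a single bond, C3-C9 drops to a single bond, and C2-S7 drops to a single bond. C8-C3 rises to a double bond. On the product side C5 and C9 are stereocentres, and the drawing specifies the configuration of each. In this class two molecules become one; energies, geometries and harmonic frequencies alike come from B3LYP-D3(BJ)/def2-SVP, gas phase; for both reaction energies the reactant side's energy is taken off the product side's: a difference between the separate, relaxed molecules of the two sides; for the free energies every species is an ideal gas at 1 atm and 298.15 K; the entropy term is minus the temperature times the change of entropy, product side less reactant side, a plus sign for entropy lost. In electronic energy the reaction energy is -22.1 kcal/mol, in free energy -3.0 kcal/mol: this step's correction comes to +19.1 kcal/mol. The entropy term, taken alone, is +16.1 kcal/mol: joining two molecules into one turns translation and rotation into vibration; beside the entropy term stands +3.0 kcal/mol of zero-point energy and thermal enthalpy. Leaving the class aside and counting all 30,148 computed steps in which two molecules become one, none larger than 28 non-hydrogen atoms, the corrections centre on a median of +18.1 kcal/mol, with four in five between +16.0 kcal/mol and +19.8 kcal/mol; for a similar step of a class not counted here the rule by the count of molecules says: add 18.1 kcal/mol to its electronic reaction energy; margin 2.1 kcal/mol. That margin comes from the classes counted, most of them cycloadditions, and does not hold for every class: many steps that join two molecules add only about 15 kcal/mol. Counting this class alone, 160 steps give a median correction of +17.9 kcal/mol, four in five between +16.9 kcal/mol and +18.9 kcal/mol; the step told here stands over that range. The class's own rule puts the reaction energy in free energy of a further step of the class at its electronic reaction energy plus 17.9 kcal/mol, margin 1.0 kcal/mol (that range's widest reach from the median: at least four in five of the counted corrections are inside that margin); both margins are on the correction between the two kinds of energy, neither on the level's own error. The rule by the count of molecules, worked on this step, gives -4.0 kcal/mol where the calculation has -3.0 kcal/mol: 1.0 kcal/mol apart, inside that rule's margin of 2.1 kcal/mol. The class's rule, worked likewise: -22.1 kcal/mol plus 17.9 kcal/mol gives -4.2 kcal/mol, and that lies 1.2 kcal/mol from the computed -3.0 kcal/mol, outside the class's margin of 1.0 kcal/mol; the nearer estimate is the one by the count of molecules.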